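`O[C:1](=[O:5])[CH:2]=[C:7](O)O`

The bonds of this step change within a ring of four atoms at the saddle point: C1, C2, C7 and O5. The reactant `O[C:1](=[O:5])[CH:2]=[C:7](O)O` is an open chain. C1 is the carbon of a carboxylic acid group and carries the doubly bonded oxygen O5 and a hydroxyl group. C1 is joined by a single bond to C2, which bears one hydrogen. C2 is joined by a double bond to C7, and C7 carries two hydroxyl groups. In the product `O[C:1]1=[CH:2][C:7](O)(O)[O:5]1` the carbonyl oxygen has been tied to the other end of the chain, so a ring closes. C7-O5 forms as the one new bond. C7-C2 drops to a single bond. C1-C2 rises to a double bond. C1-O5 drops to a single bond. No bond breaks, and no hydrogen moves; C7 ends with four single bonds, three of them to oxygen.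

The saddle point and the minima on either side of it were optimised at B3LYP-D3(BJ)/def2-SVP; all other levels are single points on those geometries. Two matters are open. How high is the barrier of this ring closure? How much does that number move when the level is exchanged while the geometries stay as they are?

As to the convention, what follows is electronic energy at B3LYP-D3(BJ)/def2-SVP in the gas phase wherever nothing else is named, with each barrier counted from the minimum at the reactant end of the path. For the ring closure the calculation gives a barrier of 66.8 kcal/mol in electronic energy above the minimum at the reactant end of the path at B3LYP-D3(BJ)/def2-SVP in the gas phase. Between the open chain and the ring it gives a reaction energy of 56.8 kcal/mol in electronic energy between the minima at the two ends of the path at B3LYP-D3(BJ)/def2-SVP in the gas phase.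

The levels are now taken one functional after another, beginning with the same functional and basis set minus the correction term. Here the calculation gives a barrier of 66.5 kcal/mol in electronic energy above the minimum at the reactant end of the path at B3LYP/def2-SVP//B3LYP-D3(BJ)/def2-SVP in the gas phase. According to the calculation, going from B3LYP-D3(BJ)/def2-SVP to B3LYP/def2-SVP//B3LYP-D3(BJ)/def2-SVP, in electronic energy in the gas phase, moves the barrier, counted from the minimum at the reactant end of the path, by 0.3 kcal/mol, which counts as about the same. The ring product comes with a reaction energy of 56.3 kcal/mol in electronic energy between the minima at the two ends of the path at B3LYP/def2-SVP//B3LYP-D3(BJ)/def2-SVP in the gas phase.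

The next level changes both functional and basis set, and the calculation gives a barrier of 64.3 kcal/mol in electronic energy above the minimum at the reactant end of the path at M06-2X/def2-TZVP//B3LYP-D3(BJ)/def2-SVP in the gas phase. In the calculation, going from B3LYP-D3(BJ)/def2-SVP to M06-2X/def2-TZVP//B3LYP-D3(BJ)/def2-SVP, in electronic energy in the gas phase, lowers the barrier, counted from the minimum at the reactant end of the path, by 2.5 kcal/mol. For the two ends of the path the result is a reaction energy of 50.2 kcal/mol in electronic energy between the minima at the two ends of the path at M06-2X/def2-TZVP//B3LYP-D3(BJ)/def2-SVP in the gas phase.

The remaining functional is used with that same basis set, and the calculation gives a barrier of 62.1 kcal/mol in electronic energy above the minimum at the reactant end of the path at ωB97M-V/def2-TZVP//B3LYP-D3(BJ)/def2-SVP in the gas phase. For the two minima it gives a reaction energy of 49.9 kcal/mol in electronic energy between the minima at the two ends of the path at ωB97M-V/def2-TZVP//B3LYP-D3(BJ)/def2-SVP in the gas phase. Set against the level of the geometries, going from B3LYP-D3(BJ)/def2-SVP to ωB97M-V/def2-TZVP//B3LYP-D3(BJ)/def2-SVP, in electronic energy in the gas phase, lowers the barrier, counted from the minimum at the reactant end of the path, by 4.7 kcal/mol.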